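I start where the forecaster started. The forecaster thought of a ring closure in which a three-atom unit would add across an alkene in a single event. I want the structures in front of me before I go on. The reaction is `CC[C:7]#[N+:8][O-:1].COC(=O)[C:3](SC)=[CH2:4]>>CC[C:7]1=[N:8][O:1][C@@:3](SC)(C(=O)OC)[CH2:4]1`. Partner A is `CC[C:7]#[N+:8][O-:1]`, which bears O1, C7 and N8, and partner B is `[CH2:4]=[C:3](SC)C(=O)OC`, which bears C3 and C4.

What can I read off the drawing? O1 carries the formal negative charge and N8 the formal positive one. C7 bears an ethyl group. C3 bears both the methylthio group and the ester group. C4 is a plain methylene end. C7-C4 forms and O1-C3 forms. The product ring holds five atoms: C7, N8, O1, C3 and C4.

Now the forecaster's chain of thought. The forecaster reasoned that the carbon end of the three-atom unit would seek the open methylene end. It reasoned that the oxygen would go to the substituted carbon, where the sulfur lone pair could support some positive charge. The forecaster argued that the ester group would lower the empty orbital of the alkene, so the carbon-carbon contact should develop ahead of the carbon-oxygen contact. It therefore expected an uneven saddle point, with the carbon-carbon distance the more closed and the carbon-oxygen distance still long. For the energy, the forecaster assumed that additions of this kind onto such an alkene would cost a middling amount. It thought that the fully substituted centre arising at C3 would add some cost. It also assumed that the complex of the two molecules would lie somewhat below the free molecules. From long forming bonds and a strongly energy-releasing ring closure, the forecaster concluded that the saddle point should come early.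

That is the forecast. Now I go through the calculation, one item at a time.

Geometry comes up front. At the optimised saddle point the reacting atoms form a ring of five atoms, and I find a C7-C4 distance of 2.13 Å at the transition state. On this carbon-carbon contact, the forecast of 2.15 Å for C7-C4 is 0.02 Å longer than the calculated value and counts as a hit. I move to the other new bond. The same structure has an O1-C3 distance of 2.59 Å. The forecast of 2.50 Å for O1-C3 is 0.09 Å shorter than the calculated value and counts as a hit.

For scale I look at where these bonds end up. The ring as made shows a C7-C4 distance of 1.51 Å at the product end of the path and an O1-C3 distance of 1.45 Å.

Next question: what does the climb cost? I need a convention, so I fix it now: the level is ωB97M-V/def2-TZVP//B3LYP-D3(BJ)/def2-SVP in the gas phase and the energies are given in electronic energy, unless something else is named; a barrier is counted from the complex of the two partners. I split the cost between the two molecules. Bending the three-atom unit into shape takes an electronic distortion energy of partner A of 14.3 kcal/mol at B3LYP-D3(BJ)/def2-SVP in the gas phase. The alkene needs an electronic distortion energy of partner B of 3.7 kcal/mol at B3LYP-D3(BJ)/def2-SVP in the gas phase. Set against these stands an electronic interaction energy of -16.2 kcal/mol between the two distorted partners at the transition state at B3LYP-D3(BJ)/def2-SVP in the gas phase. On the other side of the saddle point the computed path ends with a -42.0 kcal/mol reaction energy in electronic energy between the minima at the two ends of the path at ωB97M-V/def2-TZVP//B3LYP-D3(BJ)/def2-SVP in the gas phase. Now the number I was after. The calculation finds a 14.2 kcal/mol barrier in electronic energy above the complex of the two partners at ωB97M-V/def2-TZVP//B3LYP-D3(BJ)/def2-SVP in the gas phase. As for that height, the blind forecast of 14.0 kcal/mol for the barrier in electronic energy above the complex of the two partners at ωB97M-V/def2-TZVP//B3LYP-D3(BJ)/def2-SVP in the gas phase lies 0.2 kcal/mol under the calculated value and counts as a hit.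

One question is left: how far along is the bonding at the saddle point? I need to say what I count with: charges are IAO charges and bond orders are Wiberg bond orders in the IAO basis, at B3LYP-D3(BJ)/def2-SVP. Bond by bond, C7-C4 has covered 33% of the way to its product bond order at the transition state, and O1-C3 has covered 14% of the way to its product bond order. Averaged, the two forming bonds have made 23% of their change in bond order on average. Turning to the position of the saddle point on the path: the blind forecast that the transition state would be early holds: this is an early transition state.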